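The reaction `CC(C)[C-:8]([N+:9]#[C:3]C)[CH:10]=[C:5](C)[CH3:1]>>CC(C)[C:8](/[N:9]=[CH:3]/C)=[CH:10]/[C:5](C)=[CH2:1]` places an isopropyl group on C8, the carbon with the formal negative charge, and a methyl group on C3, the carbon joined to the positive nitrogen N9 by a triple bond. C8 also carries the vinyl group through C10. C5, at the end of that vinyl group, bears two methyl groups, and C1 is the carbon of one of them.

The step drawn here, read from left to right, is a [1,6] shift of hydrogen from a methyl group, cis to the dipole on the far carbon of the vinyl group, to the nitrile carbon of a C-vinyl nitrile ylide, giving a 2-azatriene.

The two drawings show what has to change. H1-C3 forms and H1-C1 breaks. In the same step C1-C5 rises to a double bond, C5-C10 drops to a single bond and C10-C8 rises to a double bond. The triple bond at N9 is drawn double in the product, and the formal charges on C8 and N9 are absent there.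

How high is the saddle point that separates these two structures? Does that height stay one number when the kind of energy changes, and where does the path end?

Unless something else is named, an energy here is an electronic energy at ωB97M-V/def2-TZVP on geometries from B3LYP-D3(BJ)/def2-SVP in the gas phase and a barrier is counted from the reactant at its lowest located minimum.

For the transfer of H1 from C1 to C3, the calculation finds a barrier that comes to 14.7 kcal/mol above the reactant at its lowest located minimum, in electronic energy at ωB97M-V/def2-TZVP//B3LYP-D3(BJ)/def2-SVP in the gas phase. The vibrations enter next, one term at a time, and each figure below describes the same saddle point. The first correction brings a barrier that comes to 12.2 kcal/mol above the reactant at its lowest located minimum, in electronic energy with zero-point energy at ωB97M-V/def2-TZVP//B3LYP-D3(BJ)/def2-SVP in the gas phase. The next kind of energy brings a barrier that comes to 11.5 kcal/mol above the reactant at its lowest located minimum, in enthalpy at ωB97M-V/def2-TZVP//B3LYP-D3(BJ)/def2-SVP in the gas phase.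

The free energy of activation is the difference in Gibbs free energy between the saddle point and the reactant at a given temperature and standard state, the quantity that enters the rate constant of transition state theory.

For this step the calculation arrives at a barrier that comes to 13.3 kcal/mol above the reactant at its lowest located minimum, in free energy (harmonic, 1 atm) at ωB97M-V/def2-TZVP//B3LYP-D3(BJ)/def2-SVP in the gas phase. A second treatment of the vibrations yields a barrier that comes to 13.0 kcal/mol above the reactant at its lowest located minimum, in free energy (low modes after Grimme, 1 atm) at ωB97M-V/def2-TZVP//B3LYP-D3(BJ)/def2-SVP in the gas phase. A change of standard state then yields a barrier that comes to 13.0 kcal/mol above the reactant at its lowest located minimum, in free energy (low modes after Grimme, 1 M) at ωB97M-V/def2-TZVP//B3LYP-D3(BJ)/def2-SVP in the gas phase. Made on the harmonic treatment, the same change yields a barrier that comes to 13.3 kcal/mol above the reactant at its lowest located minimum, in free energy (harmonic, 1 M) at ωB97M-V/def2-TZVP//B3LYP-D3(BJ)/def2-SVP in the gas phase.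

The path ends with a -24.2 kcal/mol reaction energy between the minima at the two ends of the path, in electronic energy at ωB97M-V/def2-TZVP//B3LYP-D3(BJ)/def2-SVP in the gas phase. The geometry level shows a -18.6 kcal/mol reaction energy between the minima at the two ends of the path, in electronic energy at B3LYP-D3(BJ)/def2-SVP in the gas phase.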